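`COC[C:7]#[N+:1][CH2-:4].C[N:5]=[CH2:3]`

One thing differs between these two reactions: the group on C7. In one it is methoxymethyl, in the other 4-bromophenyl. I write down the methoxymethyl reaction: `COC[C:7]#[N+:1][CH2-:4].C[N:5]=[CH2:3]>>COC[C:7]1=[N:1][CH2:4][N:5](C)[CH2:3]1`. The 4-bromophenyl molecule is `[CH2-][N+]#Cc1ccc(Br)cc1`. The other reactant, `C=NC`, stays the same in both.

I read the atoms. C7 and C4 are the two ends of the chain, and N1 stands between them. C3 and N5 carry the double bond of the other molecule. Two bonds form: C7-C3 and C4-N5. C3-N5 drops to a single bond, and C7-N1 drops from a triple to a double bond. The product `COCC1=NCN(C)C1` holds a five-membered ring.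

Now I place the change. The group sits directly on C7, and C7 is an atom that gains a bond in this step. That settles where it is. What stays open? How high is the barrier with each group? Does anything shift at C7-C3, next to the group? Does anything shift at C4-N5, at the other end of the chain? And where does each reaction end?

I fix the convention: the level is ωB97M-V/def2-TZVP//B3LYP-D3(BJ)/def2-SVP in the gas phase, the energies are given in electronic energy and a barrier is counted from the separated molecules, unless something else is named. Then I take the barrier. From the 4-bromophenyl member to the methoxymethyl member the barrier in electronic energy above the separated molecules at ωB97M-V/def2-TZVP//B3LYP-D3(BJ)/def2-SVP in the gas phase goes up by 1.2 kcal/mol, from 5.1 kcal/mol to 6.3 kcal/mol.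

Next, the two transition states. I need one definition for them: charges are IAO charges and bond orders are Wiberg bond orders in the IAO basis, at B3LYP-D3(BJ)/def2-SVP. I place each saddle point on its path. The transition state is early in both members.

I go bond by bond, C7-C3 and then C4-N5, and then to the charges on the atoms of those two bonds. The two members are about the same in the C7-C3 distance, the C4-N5 distance, the charge on C7, the charge on C4, the charge on C3 and the charge on N5, all at the transition state.

That leaves the end of the step. The reaction energy in electronic energy between the separate, relaxed molecules of the two sides at ωB97M-V/def2-TZVP//B3LYP-D3(BJ)/def2-SVP in the gas phase for the 4-bromophenyl member, -69.8 kcal/mol, is lower than that for the methoxymethyl member, -68.0 kcal/mol.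

One more look at the pair of barriers. The barrier in electronic energy above the separated molecules at B3LYP-D3(BJ)/def2-SVP in the gas phase for the methoxymethyl member, 3.8 kcal/mol, is higher than that for the 4-bromophenyl member, 2.5 kcal/mol.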